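Start with what sits on the carbons that will react. The whole change is drawn as `C[N+:3](=[CH2:5])[CH2-:2].CCC[C:1](C)=[CH2:7]>>CCC[C@:1]1(C)[CH2:2][N:3](C)[CH2:5][CH2:7]1`. The dipole, `C[N+:3](=[CH2:5])[CH2-:2]`, has two bare methylene ends, C5 and C2, with a methyl group on the middle atom N3. Neither end carries a ring, a carbonyl or any other group beyond its hydrogens. The alkene, `CCC[C:1](C)=[CH2:7]`, is lopsided: C7 is a bare methylene, while C1 carries a methyl group and a propyl chain. Both of those are plain saturated carbon groups, and the alkene has no heteroatom anywhere.

Now pair the ends. C5 meets C7 and C2 meets C1, and two new carbon-carbon bonds form, C5-C7 and C2-C1. In the drawing, C5-N3 drops to a single bond, and C7-C1 drops to a single bond as well. The product is a saturated ring of five atoms holding one nitrogen, and C1 ends up as a ring carbon bonded to four carbons.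

Where, then, is the fork? Both paths use the same two partners and make the same two bonds. They go by the names exo and endo, and the reference group for those names is the methyl group on C1. The exo path leads to `CCC[C@@:1]1(C)[CH2:7][CH2:5][N:3](C)[CH2:2]1` and the endo path to `CCC[C@:1]1(C)[CH2:7][CH2:5][N:3](C)[CH2:2]1`. These two drawings have the same atoms joined in the same order and are mirror images, but the hand drawn at C1 is arbitrary, as each path gives both enantiomers.

The forecaster reasoned that neither partner had a conjugating or polar group that could set one path apart from the other. It judged that the methyl and propyl groups on C1 would give the one contrast left, and that this contrast would be small. The forecaster expected that the two barriers would come out the same.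

Energies are given in electronic energy at ωB97M-V/def2-TZVP//B3LYP-D3(BJ)/def2-SVP in the gas phase and a barrier is counted from the separated molecules, unless something else is named. For the two barriers, the blind forecast that the two barriers would come out about the same holds: the barrier in electronic energy above the separated molecules at ωB97M-V/def2-TZVP//B3LYP-D3(BJ)/def2-SVP in the gas phase on the endo path, 2.4 kcal/mol, and that on the exo path, 2.3 kcal/mol, are about the same.

Next come the saddle points themselves, and how the two new bonds stand there. Charges are IAO charges and bond orders are Wiberg bond orders in the IAO basis, at B3LYP-D3(BJ)/def2-SVP. The two new bonds join different kinds of carbon as drawn: C5-C7 links two methylene carbons, while C2-C1 links a methylene carbon to the alkene carbon that bears the methyl and propyl groups. On the exo path, C5-C7 at the exo transition state, 2.49 Å, and C2-C1, 2.49 Å, are about the same, and at the exo transition state, C5-C7 and C2-C1 are about equally far along. Turning to endo, C5-C7 at the endo transition state, 2.49 Å, and C2-C1, 2.49 Å, are about the same, and at the endo transition state, C5-C7 and C2-C1 are about equally far along.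

How far along the whole path do these saddle points sit? The transition state is early in both paths.

Now the two barriers side by side. In the calculation, the barrier in electronic energy above the separated molecules at ωB97M-V/def2-TZVP//B3LYP-D3(BJ)/def2-SVP in the gas phase of the exo path and that of the endo path lie 0.1 kcal/mol apart, which counts as about the same. The exo path and the endo path lie too close to name a winner.

Can anything at the saddle points tell the two paths apart? The new bond distances and the charges on the four carbons that enter those bonds are the place to look. The two paths are about the same in the C5-C7 distance, the C2-C1 distance, the charge on C5, the charge on C2, the charge on C7 and the charge on C1, all at the transition state.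

Each path ends at the same racemic product, with the same ring and the same groups on C1. The reaction energy in electronic energy between the separate, relaxed molecules of the two sides at ωB97M-V/def2-TZVP//B3LYP-D3(BJ)/def2-SVP in the gas phase on the endo path, -72.0 kcal/mol, and that on the exo path, -72.0 kcal/mol, are about the same.

One pair of barriers remains: the barrier in electronic energy above the separated molecules at B3LYP-D3(BJ)/def2-SVP in the gas phase on the endo path, -0.8 kcal/mol, and that on the exo path, -0.8 kcal/mol, are about the same.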